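What the forecaster had to work with was the drawn reaction `CN(C=O)[C:6](O)([OH:3])[CH3:9]>>CN(C=O)[C:6](O)=[O:3].[CH4:9]`, the bonds that change, and the method; no energy, length or bond order of the calculation was available to it. The structures themselves tell a good deal. In `CN(C=O)[C:6]([CH3:9])(O)[OH:3]` the carbon C6 carries two hydroxyl groups, the nitrogen of a formamide unit and the methyl carbon C9. The products are `CN(C=O)[C:6](=[O:3])O` and methane, `[CH4:9]`. To get there, C6-C9 breaks, O3-H3 breaks, and C9-H3 forms, while C6-O3 rises to a double bond. The reacting atoms C6, C9, H3 and O3 close a ring of four atoms at the transition state.

The forecaster reasoned that such a small cyclic arrangement would carry a large intrinsic penalty. It reasoned that the second hydroxyl group and the nitrogen on C6 should support the carbonyl group being made, and that this help would be only partial. The forecaster argued that C9 would have to take up H3 essentially as a proton while still separating from C6, so that C9 would bear carbanion-like character with nothing nearby to stabilise it. The forecaster judged this to be the dominant cost, and it expected the barrier to remain very high. For the geometry, the forecaster pictured the hydrogen roughly midway in its transfer, with the bond to oxygen expected to be lengthened and the bond to carbon expected to be still long. The forecaster concluded that a midway hydrogen and an advanced carbon-carbon cleavage should make the transition state central overall.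

The geometry comes before the energy. H3 starts on oxygen, with an O3-H3 distance of 0.97 Å at the reactant end of the path, and the optimised saddle point has an O3-H3 distance of 1.17 Å at the transition state. On this bond, the forecast of 1.25 Å for O3-H3 was 0.08 Å too long, which counts as a hit. The other side of the transfer is the contact of H3 with the methyl carbon, for which the calculation finds a C9-H3 distance of 1.53 Å. The forecast of 1.45 Å for C9-H3 was 0.08 Å too short, which counts as a hit. The heavy-atom bond of the ring shows a C6-C9 distance of 1.53 Å at the reactant end of the path and a C6-C9 distance of 2.20 Å at the transition state.

A convention is needed for the height of the saddle point: unless something else is named, an energy here is an electronic energy at ωB97M-V/def2-TZVP on geometries from B3LYP-D3(BJ)/def2-SVP in the gas phase, and a barrier is counted from the minimum at the reactant end of the path. The climb to the four-atom ring comes out as a barrier in electronic energy above the minimum at the reactant end of the path at ωB97M-V/def2-TZVP//B3LYP-D3(BJ)/def2-SVP in the gas phase that comes to 70.5 kcal/mol. As to that height, the blind forecast of 72.0 kcal/mol for the barrier in electronic energy above the minimum at the reactant end of the path at ωB97M-V/def2-TZVP//B3LYP-D3(BJ)/def2-SVP in the gas phase was 1.5 kcal/mol too high, which counts as a hit.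

There remains the question of where the saddle point lies between the two ends. A second convention applies: by bond order is meant the Wiberg bond order in the IAO basis, by charge the IAO charge, at B3LYP-D3(BJ)/def2-SVP. Bond by bond, C6-C9 stands at 68% of its change in bond order at the transition state, O3-H3 stands at 50% of its change in bond order, and C9-H3 stands at 30% of its change in bond order. In the computed bond orders, on average the three forming and breaking bonds stand at 49% of their change in bond order. Regarding the position of the saddle point, the blind forecast that the transition state would be central holds: the saddle point is central.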